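`CC[C:5](=[C:10]=[O:8])[C:4](C)=[O:3].C[C:9]#[CH:2]>>CC[c:5]1[c:10](=[O:8])[cH:2][c:9](C)[o:3][c:4]1C`

`CC[C:5](=[C:10]=[O:8])[C:4](C)=[O:3].CO[C:9]#[CH:2]>>CC[c:5]1[c:10](=[O:8])[cH:2][c:9](OC)[o:3][c:4]1C`

The two reactions shown share their class: either one, taken from left to right as drawn, is a [4+2] cycloaddition of an alpha-oxoketene with an alkyne to a 4H-pyran-4-one.

The methyl member and the methoxy member differ at one place: the group on C9 of the alkyne is a methyl group in the former and a methoxy group, bound through its oxygen, in the latter. The left-hand side of each reaction holds two molecules. One is the same alpha-oxoketene in both: C5 bears an ethyl group, is double-bonded to the ketene carbon C10, which carries O8, and is singly bonded to C4, the carbonyl carbon of an acetyl group with its oxygen O3. The other is the terminal alkyne, with C2 bearing hydrogen and C9 bearing the varied group. The right-hand side of each is a single molecule with a six-membered ring. That ring runs through O3, C4, C5, C10, C2 and C9. Two bonds are new there, O3-C9 and C10-C2, and no bond between two atoms is gone. O3-C4 drops to a single bond, C5-C10 drops to a single bond, C9-C2 drops to a double bond, and C4-C5 rises to a double bond. The changed group sits directly on C9 on both sides: on the left on an alkyne carbon, on the right on the ring carbon bound to O3 and C2, itself one of the atoms whose bonds change.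

Lower means further towards the negative; at 1.0 kcal/mol or less apart, two reaction energies are too close to call; both reaction energies are defined alike: the difference between the separate, relaxed molecules of the two sides, with the left-hand side subtracted; the same structures, those optimised at B3LYP-D3(BJ)/def2-SVP, are used at both levels; what is compared throughout is the electronic reaction energy in the gas phase.

Taken at M06-2X/def2-TZVP, the reaction energy is -58.8 kcal/mol in the methyl member's case and -71.8 kcal/mol in the methoxy member's; the two differ by 13.0 kcal/mol, with the methoxy member the lower.

At ωB97M-V/def2-TZVP the methyl member shows a reaction energy of -59.6 kcal/mol, the methoxy member one of -72.9 kcal/mol; the difference comes to 13.3 kcal/mol, and the lower value belongs to the methoxy member.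

On paper, the methoxy member's reaction forwards and the methyl member's backwards add up to an exchange, whose energy is the methoxy member's reaction energy less the methyl member's.

On going from M06-2X/def2-TZVP to ωB97M-V/def2-TZVP the reaction energy of the methyl member shifts by -0.8 kcal/mol, the one of the methoxy member by -1.1 kcal/mol; that takes the difference from -13.0 kcal/mol to -13.3 kcal/mol: a change of 0.3 kcal/mol.

In this class, where 333 pairs of 229 reactions are counted, a pair's difference changes by a median of 0.3 kcal/mol, against 0.5 kcal/mol for a reaction energy alone, both as sizes; in eight pairs out of ten the change is 0.6 kcal/mol or less; of 214 pairs with a lower member at M06-2X/def2-TZVP, that member is still the lower at ωB97M-V/def2-TZVP in 202, the other one in none, and the call is too close in 12; that count includes this pair.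

Given a further pair from this class, the difference at ωB97M-V/def2-TZVP can be put equal to the one at M06-2X/def2-TZVP, a rule that is off by 0.6 kcal/mol or less eight times out of ten; in 202 of the 214 ranked pairs the lower member stays the same; single reaction energies are shifted more, but less than twice as much: 0.5 kcal/mol against 0.3 kcal/mol in the median; what is measured is the change of level, not the error of either level.

The rule, applied to this pair, misses by 0.3 kcal/mol, within the 0.6 kcal/mol allowed; the ranking is the same both times: the methoxy member lies lower at M06-2X/def2-TZVP and at ωB97M-V/def2-TZVP.

How often such an estimate holds was counted on some computed cases of the class; for further cases it may hold less often.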